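A: Read the bonds off `c1ccc([C:3]2=[N:5][C@@H:4](c3ncco3)[CH2:1]2)cc1>>c1ccc([C:3](/[N:5]=[CH:4]/c2ncco2)=[CH2:1])cc1`. C1-C4 breaks. C1-C3 rises to a double bond, N5-C4 rises to a double bond, and C3-N5 drops to a single bond.

B: So the four-membered ring of C1, C3, N5 and C4 opens into a chain. What stays as it was?

A: The phenyl group stays on C3, and the oxazole ring stays on C4 along with its hydrogen. N5 still links C3 and C4 in the open chain, and C1 ends as a methylene end on C3 alone.

B: What class of step is this, as drawn?

A: As drawn, from left to right, this step is a four-electron ring opening of a 1-azetine.

B: Where do the geometries come from?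

A: The saddle point and the minima on both sides were optimised at B3LYP-D3(BJ)/def2-SVP. Every other level is a single point on those geometries.

B: Then three things are open. How high is the saddle point at the geometry's own level? How far does that number differ at each of the other levels? And what separates the two ends of the step at each level?

A: One convention before any number: energies are given in electronic energy at B3LYP-D3(BJ)/def2-SVP in the gas phase, unless something else is named, and a barrier is counted from the reactant at its lowest located minimum.

B: Take the shifts ahead of the barriers. What does B3LYP-D3(BJ)/6-31G(d) do to the barrier?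

A: Set against B3LYP-D3(BJ)/def2-SVP, B3LYP-D3(BJ)/6-31G(d)//B3LYP-D3(BJ)/def2-SVP moves the barrier, counted from the reactant at its lowest located minimum, by 0.2 kcal/mol, which counts as about the same, both in electronic energy in the gas phase.

B: And PBE0-D3(BJ)/def2-SVP, on the same structures?

A: Set against B3LYP-D3(BJ)/def2-SVP, PBE0-D3(BJ)/def2-SVP//B3LYP-D3(BJ)/def2-SVP raises the barrier, counted from the reactant at its lowest located minimum, by 3.4 kcal/mol, both in electronic energy in the gas phase.

B: What about PBE0-D3(BJ)/def2-TZVP?

A: Set against B3LYP-D3(BJ)/def2-SVP, PBE0-D3(BJ)/def2-TZVP//B3LYP-D3(BJ)/def2-SVP raises the barrier, counted from the reactant at its lowest located minimum, by 2.2 kcal/mol, both in electronic energy in the gas phase.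

B: Now the barriers themselves, in the same order of levels, for breaking open the ring.

A: With the saddle point and the minima on both sides kept as optimised at B3LYP-D3(BJ)/def2-SVP, the barrier in electronic energy above the reactant at its lowest located minimum in the gas phase comes to 29.4 kcal/mol at B3LYP-D3(BJ)/def2-SVP, 29.6 kcal/mol at B3LYP-D3(BJ)/6-31G(d), 32.7 kcal/mol at PBE0-D3(BJ)/def2-SVP and 31.6 kcal/mol at PBE0-D3(BJ)/def2-TZVP.

B: That leaves the two ends of the step. How does the open chain `C=C(/N=C/c1ncco1)c1ccccc1` stand against the ring `c1ccc(C2=N[C@@H](c3ncco3)C2)cc1`?

A: The two molecules stand at a reaction energy of -5.7 kcal/mol in electronic energy between the separate, relaxed molecules of the two sides at B3LYP-D3(BJ)/def2-SVP in the gas phase.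

B: And at the next level in the same order?

A: For that pair the calculation gives a reaction energy of -4.4 kcal/mol in electronic energy between the separate, relaxed molecules of the two sides at B3LYP-D3(BJ)/6-31G(d)//B3LYP-D3(BJ)/def2-SVP in the gas phase.

B: And the remaining two levels?

A: Next comes a reaction energy of -0.1 kcal/mol in electronic energy between the separate, relaxed molecules of the two sides at PBE0-D3(BJ)/def2-SVP//B3LYP-D3(BJ)/def2-SVP in the gas phase. The series closes with a reaction energy of -0.6 kcal/mol in electronic energy between the separate, relaxed molecules of the two sides at PBE0-D3(BJ)/def2-TZVP//B3LYP-D3(BJ)/def2-SVP in the gas phase.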